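A: How high is the barrier for this hydrogen shift on cobalt?

B: Turn to the drawing first. `[CoH:3]<-1(<-[C-]#[O+])(<-[C-:4]#[O+])(<-[C-]#[O+])<-[CH2:2]=[CH:5]1CN1C(C(C)(C)Sc2c1cc(cc2)C(F)(F)F)=O>>[Co:3](<-[C-]#[O+])(<-[C-:4]#[O+])(<-[C-]#[O+])[C@H:5](CN1C(=O)C(Sc2c1cc(cc2)C(F)(F)F)(C)C)[CH3:2]`

A: What do the marks around the metal stand for?

B: An arrow in the drawing marks a ligand atom that lends electrons to the metal, and arrows from neighbouring carbons stand for one side-on hold. The ligands on Co3 at the start include three carbon monoxide ligands. Co3 also carries H3 and the alkene C2-C5, and C5 bears an arm that ends in a benzothiazinone ring with a trifluoromethyl group. At the start the alkene is already lined up with the bond from Co3 to H3. On Co3, C4 starts opposite H3, and at the end it stands beside H3.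

A: What kind of step is this?

B: The drawing shows an insertion of an alkene into a cobalt-hydrogen bond that gives the branched alkyl. C2-H3 forms, and Co3-H3 and Co3-C2 pass into an agostic contact. The drawing leaves it out, but at the end H3 and C2 are still held by Co3, an agostic contact.

A: Which method stands behind the calculation?

B: OrbMol v2 (a neural network potential) gave both energies and geometries; OrbMol v2 imitates ωB97M-V/def2-TZVPD, and a small network taught at that level on similar steps corrected geometries and energies alike. All three points were calculated with paired spins, as a singlet, and one arrangement of the ligands was computed. This is one step of the cycle, from a complex treated as formed. No other reactive group of the molecule was tried.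

A: The forecaster was given the structures, the type of step, the method and a remark on the start, but no number. The forecaster counted a full shell of electrons at the start and judged that no rotation cost entered the barrier. It reasoned that hydrogen, whose spherical orbital can bond to the metal and to C2 at once, made the migration intrinsically easy. It expected the carbonyls to make the hydride less basic yet leave the metal able to accept the agostic contact, and it judged that the carbonyl opposite H3 weakened that bond and helped it move. It reasoned that the branched alkyl put the metal on C5, beside the aminomethyl arm, which added crowding against the carbonyls and a modest polar effect, while the distant ring and the trifluoromethyl group counted for little. It therefore expected the substitution to raise the barrier slightly. It judged the step moderately downhill, with a hydrogen on the new methyl group staying agostically held to the metal, though the lost electron count and the branching limited the gain. It placed the saddle point early to central, with Co3-H3 only modestly stretched and C2-H3 still long.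

B: What did the calculation find?

A: Barriers count from the first minimum, as gas-phase electronic energy. The step crosses a 1.0 kcal/mol barrier. A single initial conformer underlies the barrier. On the barrier the forecaster named 7.0 kcal/mol, which is 6.0 kcal/mol too high.

B: And the product form?

A: Counted from the start, the final form is 7.8 kcal/mol lower, and it faces a barrier that comes to 8.8 kcal/mol for the way back. For end minus start the forecast was -7.0 kcal/mol, 0.8 kcal/mol too high. One barrier of the step, forward or back, is near the method's error.

B: What do these energies leave out?

A: The electronic energies include no zero-point energy, while a hydrogen moves in this step.

B: How do the bonds at the moving hydrogen run?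

A: C2-H3 is 1.71 Å in the transition state and 1.17 Å in the product form. The guess for C2-H3 at the transition state, 1.72 Å, lay 0.01 Å too long. Co3-H3 passes from 1.48 Å through 1.49 Å at the saddle to 1.74 Å. The guess for Co3-H3 at the saddle point, 1.53 Å, came out 0.04 Å too long. Co3-C2 is 2.20 Å in the reactant form, 2.13 Å at the transition state and 2.21 Å in the product form.

B: And the rest of the frame?

A: At the transition state Co3-C5 is 2.10 Å, in the product form 1.96 Å. C5-C2 passes from 1.36 Å in the reactant form to 1.39 Å in the transition state and to 1.50 Å in the product form. In the reactant form Co3-C4 is 1.80 Å, at the saddle point 1.78 Å, in the product form 1.77 Å.

B: What of the angles?

A: The angle C5-Co3-H3 measures 91° in the transition structure, and at the transition state the angle Co3-H3-C2 comes to 83°. Which carbon ends on cobalt was set by the drawing and not found by the calculation.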